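Start with the alkyne, the partner that changes from one reaction to the next. In `C[C:4]#[C:7]c1ccccn1` C4 carries a methyl group and C7 carries a 2-pyridyl ring. The other partner is the diazo compound `C[CH:9]=[N+:3]=[N-:8]`, the same in all four reactions. Its C9 carries a methyl group and a hydrogen, N3 is the middle nitrogen and N8 is the end nitrogen. Drawn whole, the reaction is `C[CH:9]=[N+:3]=[N-:8].C[C:4]#[C:7]c1ccccn1>>C[C@@H:9]1[N:3]=[N:8][C:7](c2ccccn2)=[C:4]1C`.

Two bonds form: C9 closes onto C4 and N8 closes onto C7. The reacting atoms C9, N3, N8, C7 and C4 make a ring of five atoms at the transition state. C9-N3 drops to a single bond. C4-C7, drawn as a triple bond in the alkyne, is a double bond in the product. The product also has a double bond between N3 and N8, and C9 ends up as a saturated ring carbon that still carries its methyl group and hydrogen.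

Every member keeps the methyl group on C4. What varies is the group on C7, which sits directly on a carbon that takes a new bond. The other three alkynes are `C[C:4]#[C:7]c1ncco1`, `C[C:4]#[C:7]c1cccnc1` and `C[C:4]#[C:7]C(F)F`. Three of the four alkynes put a ring on C7, and in each the ring is joined through a ring carbon. In the 2-pyridyl member that carbon has the ring nitrogen right beside it, in a six-membered ring. In the oxazol-2-yl member it sits between the ring nitrogen and the ring oxygen, in a five-membered ring. In the 3-pyridyl member the ring is again six-membered, but one ring carbon stands between the attachment carbon and the nitrogen. The difluoromethyl member has no ring on C7 at all: a saturated carbon with two fluorines and a hydrogen sits there. A chemist looking at the drawings therefore sees two rings with a nitrogen right next to the attachment carbon, one ring with the nitrogen a step away, and one alkyne with no ring.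

What should that do to the climb? The forecaster reasoned that the group on C7 would decide the barrier through how far it could lower the empty orbital of the alkyne. It reasoned that the diazo partner would act as the electron-rich component and that C9 would attack C4. The forecaster argued that partial negative charge would then build on C7 and that a group conjugated with the triple bond should take it up best. The forecaster judged that a saturated group pulling electrons through the sigma bonds alone would do that job less well. The forecaster expected that the 2-pyridyl member would have the lowest barrier, with its ring nitrogen right where the charge would gather. It judged that the oxazol-2-yl member would come second because five-membered azoles should be somewhat weaker acceptors. It reasoned that the 3-pyridyl member would come third because its ring nitrogen would lack direct conjugation with the attachment carbon. The forecaster expected that the difluoromethyl member would have the highest barrier because that group would offer no conjugation.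

Now the calculation. The level is ωB97M-V/def2-TZVP//B3LYP-D3(BJ)/def2-SVP in the gas phase, the energies are given in electronic energy and a barrier is counted from the complex of the two partners, unless something else is named. The blind forecast that the barriers would rise in the order the 2-pyridyl member, the oxazol-2-yl member, the 3-pyridyl member and the difluoromethyl member does not hold: in rising order of the barrier in electronic energy above the complex of the two partners at ωB97M-V/def2-TZVP//B3LYP-D3(BJ)/def2-SVP in the gas phase: the difluoromethyl member, 17.0 kcal/mol; the oxazol-2-yl member, 19.4 kcal/mol; the 2-pyridyl member, 20.5 kcal/mol, and the 3-pyridyl member, 20.7 kcal/mol, about the same. Between them the four members cover a range of 3.7 kcal/mol between the lowest and the highest value of the barrier in electronic energy above the complex of the two partners at ωB97M-V/def2-TZVP//B3LYP-D3(BJ)/def2-SVP in the gas phase in the series.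

The same climbs can be read a second way. The difluoromethyl alkyne shows a 15.5 kcal/mol barrier in electronic energy above the complex of the two partners at B3LYP-D3(BJ)/def2-SVP in the gas phase for the difluoromethyl member. Next stand an 18.5 kcal/mol barrier in electronic energy above the complex of the two partners at B3LYP-D3(BJ)/def2-SVP in the gas phase for the oxazol-2-yl member and an 18.7 kcal/mol barrier in electronic energy above the complex of the two partners at B3LYP-D3(BJ)/def2-SVP in the gas phase for the 3-pyridyl member. The 2-pyridyl alkyne comes with a 19.6 kcal/mol barrier in electronic energy above the complex of the two partners at B3LYP-D3(BJ)/def2-SVP in the gas phase for the 2-pyridyl member. That second set spans a range of 4.1 kcal/mol between the lowest and the highest value of the barrier in electronic energy above the complex of the two partners at B3LYP-D3(BJ)/def2-SVP in the gas phase in the series.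

Which other quantity changes from member to member? Start with the reaction energy. In rising order of the reaction energy in electronic energy between the minima at the two ends of the path at ωB97M-V/def2-TZVP//B3LYP-D3(BJ)/def2-SVP in the gas phase: the difluoromethyl member, -56.8 kcal/mol, and the 2-pyridyl member, -56.4 kcal/mol, and the oxazol-2-yl member, -55.8 kcal/mol, about the same; the 3-pyridyl member, -53.5 kcal/mol.

Next come the distances across the two new bonds at the transition state. In rising order of the length of C9-C4 at the transition state: the 2-pyridyl member, 2.20 Å, and the oxazol-2-yl member, 2.21 Å, and the 3-pyridyl member, 2.23 Å, about the same; the difluoromethyl member, 2.28 Å. For the other new bond, in rising order of the length of N8-C7 at the transition state: the difluoromethyl member, 2.33 Å; the 3-pyridyl member, 2.42 Å, and the oxazol-2-yl member, 2.44 Å, and the 2-pyridyl member, 2.45 Å, about the same.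

A length says where the atoms stand, and a bond order says how much of a new bond exists. For that second measure, by bond order is meant the Wiberg bond order in the IAO basis, at B3LYP-D3(BJ)/def2-SVP. C9-C4 has made 32% of its change in bond order at the transition state of the 2-pyridyl member, and N8-C7 has made 18% of its change in bond order. Turning to the alkyne with the fluorinated group, C9-C4 has made 29% of its change in bond order at the transition state of the difluoromethyl member, and N8-C7 has made 21% of its change in bond order. Over the series, the transition state is early in all four members.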